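A: Here are the structures: `C([CH2:8][Br:7])CC[N:9]([C@@H]1[C@@H]2[C@H]1CN(c1ccc(-c3[nH]c(c(c(c3CC)O)C(O)=O)=O)cc1)C2)C>>C1[C@H]2[C@H]([N+:9]3(C)[CH2:8]CCC3)[C@H]2CN1c1ccc(cc1)-c1[nH]c(=O)c(C(O)=O)c(O)c1CC.[Br-:7]`. The forecaster thought of charge at once. It expected a neutral molecule to give a cation paired with a bromide anion.

B: Name the step.

A: The drawing shows a displacement of bromide by an amine of the same chain, which closes a ring.

B: Read the drawing for me.

A: N9 carries a methyl group, a ring carbon of the fused bicycle and a chain of four carbons. C8 ends that chain and bears Br7. N9-C8 forms and C8-Br7 breaks.

B: What did the charge imply for the forecaster?

A: The forecaster reasoned that charge separation should cost energy in the gas phase, with nothing there to stabilise it.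

B: What was expected to offset that?

A: The forecaster reasoned that bromide should be a good leaving group and that the primary carbon should be easy to reach. It thought the four-carbon tether should favour the ring closure. It also assumed that counting from a reactant minimum should spare any association penalty. The forecaster concluded that these factors should moderate the cost of the charge separation.

B: And the look of the transition state?

A: The forecaster pictured a late transition state with the departure of bromide well advanced. It expected the carbon-bromine bond to be stretched well past its normal length. It expected the nitrogen-carbon bond to remain clearly longer than its final length.

B: Now the calculation. How high is the barrier?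

A: Both geometries and energies are those of a neural network potential named OrbMol v2. For the energies, gas-phase electronic energy is meant, counted from the starting minimum. The calculation yields a barrier of 28.5 kcal/mol. The blind guess of 24.0 kcal/mol for the barrier came out 4.5 kcal/mol too low. The path was traced from a single initial conformer.

B: And the two minima?

A: Next comes a reaction energy of 3.3 kcal/mol from the first minimum to the last, where the products remain together as an ion pair.

B: What about the transition state, bond by bond?

A: The Wiberg bond orders were taken from GFN2-xTB. The optimised saddle point has an N9-C8 bond order of 0.37 in the transition state beside a C8-Br7 bond order of 0.51.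

B: Give me the new bond in ångströms.

A: The product has N9-C8 at 1.51 Å in the path's last minimum. The saddle point has N9-C8 of length 1.98 Å in the transition state. The guess of 2.05 Å for N9-C8 came out 0.07 Å too long.

B: And the bond that breaks?

A: The reactant has C8-Br7 of length 1.95 Å at the reactant end. The saddle point has C8-Br7 measuring 2.56 Å at the saddle. The forecast of 2.50 Å for C8-Br7 turned out 0.06 Å too short. The potential was built to copy ωB97M-V/def2-TZVPD. The reaction energy is uphill only because nothing solvates the ions in the gas phase: in a polar solvent such a ring closure runs downhill, to the ammonium salt.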